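`[CH:8]#[N+:3][NH-:4].C/[N:1]=[CH:5]/CC(F)(F)F`

Start with what hangs on the atoms that react. The imine nitrogen N1 carries a methyl group, and the imine carbon C5 carries one hydrogen and a methylene group, which in turn bears a trifluoromethyl group. On the other partner, C8 and N4 each carry one hydrogen, and N3 between them carries nothing else. The reaction as drawn is `[CH:8]#[N+:3][NH-:4].C/[N:1]=[CH:5]/CC(F)(F)F>>C[N:1]1[CH:8]=[N:3][NH:4][C@H:5]1CC(F)(F)F`. As drawn, from left to right, this step is a 1,3-dipolar cycloaddition of a nitrile imine to an imine. The left side holds two molecules: the small chain of C8, N3 and N4, with a triple bond C8-N3, a formal plus charge on N3 and a formal minus charge on N4, and the open-chain imine with its double bond N1-C5. The right side holds one molecule, a ring of five atoms, three of them nitrogen and two of them carbon. Two bonds form: C8-N1 joins the carbon end of the chain to the imine nitrogen, and N4-C5 joins the nitrogen end of the chain to the imine carbon. N1-C5 drops to a single bond. C8-N3, a triple bond on the left, is drawn as a double bond on the right. Both formal charges are gone from the product as drawn. C5 is drawn there as a stereocentre, with one configuration shown. Energies, geometries and harmonic frequencies alike come from B3LYP-D3(BJ)/def2-SVP, gas phase; each reaction energy is the difference between the separate, relaxed molecules of the two sides: what the product side has, less what the reactant side has; in this class two molecules become one. For this step the calculation gives a reaction energy of -59.2 kcal/mol in electronic energy and of -53.0 kcal/mol with zero-point energy: its correction is +6.2 kcal/mol. Every vibration keeps some energy even at absolute zero, its zero-point energy; one molecule made from two has more vibrations than the two had together. For the 22,029 computed steps of whatever class in which two molecules become one, the largest with 28 non-hydrogen atoms, +4.5 kcal/mol is the median correction, and from +3.4 kcal/mol to +5.6 kcal/mol lie four in five; for a step whose class is not counted, that gives: electronic reaction energy plus 4.5 kcal/mol, margin 1.1 kcal/mol. That margin comes from the classes counted, most of them cycloadditions, and holds less often outside them. In this class by itself 49 steps are counted: a median correction of +5.3 kcal/mol, with four in five from +4.6 kcal/mol to +6.3 kcal/mol; this step's own correction lies inside that range. Knowing the class sharpens the estimate: add 5.3 kcal/mol to the electronic reaction energy of a further step to reach the one with zero-point energy, margin 1.0 kcal/mol, that range's farthest reach from its median; the two margins come from how far the corrections scatter; the error of the level itself is in neither. For this step the count of molecules alone leads to -54.7 kcal/mol, the calculation to -53.0 kcal/mol: a gap of 1.7 kcal/mol, outside the count's margin of 1.1 kcal/mol. By the class's median, -59.2 kcal/mol plus 5.3 kcal/mol, the estimate for this step is -53.9 kcal/mol: a gap of 0.9 kcal/mol to the computed -53.0 kcal/mol, inside the class's margin of 1.0 kcal/mol; here the class's rule comes nearer.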